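`CCC[CH2:1][CH2:9][S@:4](C)=[O:2]`

The bonds to track are H1-O2, H1-C1 and C9-S4, all in `CCC[CH2:1][CH2:9][S@:4](C)=[O:2]>>CCC[CH:1]=[CH2:9].C[S:4][OH:2]`. The step drawn here, read from left to right, is a sulfoxide syn elimination. The left side is a single molecule: S4 carries a methyl group, O2 and the methylene carbon C9, and it is drawn with a defined configuration. C9 is bonded to C1, and C1 bears a propyl chain, H1 and one further hydrogen. The right side has two molecules. One is the alkene `[CH2:9]=[CH:1]CCC`, and the other is methanesulfenic acid, `C[S:4][OH:2]`. H1 passes from C1 to O2, so H1-O2 is the new bond and H1-C1 is gone. C9-S4 breaks, which separates the five-carbon chain from sulfur. C1-C9 rises to a double bond, with C9 as the methylene end of the alkene, and S4-O2 drops to a single bond. In the acid, S4 has two neighbours, the methyl group and O2, and O2 carries the former H1. Reaction energies are differences between the separate, relaxed molecules of the two sides; electronic energies in the gas phase are used throughout; both levels are run on one set of geometries, from B3LYP-D3(BJ)/def2-SVP. From B3LYP-D3(BJ)/def2-SVP to B3LYP-D3(BJ)/def2-TZVP this step's reaction energy goes from 12.5 kcal/mol to 17.3 kcal/mol; that is a shift of +4.8 kcal/mol. Within the class, over 87 counted steps, shifts run from +2.9 kcal/mol to +6.2 kcal/mol in eight cases of ten, with a median of +5.3 kcal/mol; among those counted, this step lies inside that span. As to a further step of the class, the estimate of the reaction energy at B3LYP-D3(BJ)/def2-TZVP is the value at B3LYP-D3(BJ)/def2-SVP plus 5.3 kcal/mol, with a margin of 2.4 kcal/mol (how far the span above reaches from its median); the margin tells how well the one level can stand in for the other in this class, not how accurate either is. This step by the rule: 12.5 kcal/mol plus 5.3 kcal/mol comes to 17.8 kcal/mol; the value computed at B3LYP-D3(BJ)/def2-TZVP is 17.3 kcal/mol, 0.5 kcal/mol away, inside the margin.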